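`OC[c:1]1[n:11][n:4][cH:10][n:2][n:7]1.C[C:9]#[CH:5]`

A student asks: when the group on C1 is changed, how high is the barrier, and what changes from member to member along with it?

Start with the bonds to be made, C1-C9 and C10-C5, and look for them in the hydroxymethyl member as drawn: `OC[c:1]1[n:11][n:4][cH:10][n:2][n:7]1.C[C:9]#[CH:5]>>C[C:9]1=[CH:5][C@H:10]2[N:4]=[N:11][C@:1]1(CO)[N:7]=[N:2]2`. C1-C9 forms between the ring carbon that carries the varied group and the alkyne carbon that carries the methyl group. C10-C5 forms between the ring carbon that carries a hydrogen and the alkyne carbon that carries a hydrogen. As drawn, no bond breaks in this step, and the six-membered ring stays closed. Around C1, C1-N7 drops to a single bond and C1-N11 drops to a single bond. Around C10, N2-C10 drops to a single bond and N4-C10 drops to a single bond. Between them, N7-N2 rises to a double bond and N11-N4 rises to a double bond. C9-C5 is drawn as a triple bond in `[CH:5]#[C:9]C` and as a double bond in `C[C:9]1=[CH:5][C@H:10]2[N:4]=[N:11][C@:1]1(CO)[N:7]=[N:2]2`. C1 and C10 stand opposite each other in the ring, so the carbon pair C9 and C5 bridges them.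

All six members carry these labels and these drawn changes. What differs is the one group on C1, a reacting atom and one end of the new bond C1-C9. C10 carries a hydrogen in every member, and the partner is the same throughout. Three members attach the group through a methylene carbon: hydroxymethyl, propyl and (methoxycarbonyl)methyl, the last of them drawn as `COC(=O)C[c:1]1[n:11][n:4][cH:10][n:2][n:7]1`. Two attach it through a ring carbon, `c1coc(-[c:1]2[n:11][n:4][cH:10][n:2][n:7]2)c1` and `c1ccc(-[c:1]2[n:11][n:4][cH:10][n:2][n:7]2)nc1`; next to that carbon stands an oxygen in the 2-furyl member and a nitrogen in the 2-pyridyl member. In the bromo member, `Br[c:1]1[n:11][n:4][cH:10][n:2][n:7]1`, the halogen sits directly on C1. Do members of one group stay side by side once the barriers come in? And which quantity moves along with those barriers?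

Now the climb itself. Here the level is ωB97M-V/def2-TZVP//B3LYP-D3(BJ)/def2-SVP in the gas phase, energies are told in electronic energy and a barrier is measured from the separated molecules, save where something else is named. Among the six, the lowest barriers in electronic energy above the separated molecules at ωB97M-V/def2-TZVP//B3LYP-D3(BJ)/def2-SVP in the gas phase in the series are about the same: 16.3 kcal/mol for the 2-pyridyl member and 16.5 kcal/mol for the hydroxymethyl member. For two further members, the barrier in electronic energy above the separated molecules at ωB97M-V/def2-TZVP//B3LYP-D3(BJ)/def2-SVP in the gas phase for the (methoxycarbonyl)methyl member, 19.0 kcal/mol, and that for the bromo member, 18.0 kcal/mol, are about the same. For the remaining two, the barrier in electronic energy above the separated molecules at ωB97M-V/def2-TZVP//B3LYP-D3(BJ)/def2-SVP in the gas phase for the 2-furyl member, 17.7 kcal/mol, is lower than that for the propyl member, 19.1 kcal/mol. That leaves a range of 2.8 kcal/mol between the lowest and the highest value of the barrier in electronic energy above the separated molecules at ωB97M-V/def2-TZVP//B3LYP-D3(BJ)/def2-SVP in the gas phase in the series.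

The first quantity to set beside these is the reaction energy, taken between the two sides of the drawn reaction. Among the members joined through a methylene carbon, the calculation arrives at a reaction energy for the hydroxymethyl member of -40.6 kcal/mol in electronic energy between the separate, relaxed molecules of the two sides at ωB97M-V/def2-TZVP//B3LYP-D3(BJ)/def2-SVP in the gas phase, a reaction energy for the propyl member of -38.4 kcal/mol in electronic energy between the separate, relaxed molecules of the two sides at ωB97M-V/def2-TZVP//B3LYP-D3(BJ)/def2-SVP in the gas phase and a reaction energy for the (methoxycarbonyl)methyl member of -39.2 kcal/mol in electronic energy between the separate, relaxed molecules of the two sides at ωB97M-V/def2-TZVP//B3LYP-D3(BJ)/def2-SVP in the gas phase. The two joined through a ring carbon have a reaction energy for the 2-furyl member of -37.1 kcal/mol in electronic energy between the separate, relaxed molecules of the two sides at ωB97M-V/def2-TZVP//B3LYP-D3(BJ)/def2-SVP in the gas phase and a reaction energy for the 2-pyridyl member of -40.0 kcal/mol in electronic energy between the separate, relaxed molecules of the two sides at ωB97M-V/def2-TZVP//B3LYP-D3(BJ)/def2-SVP in the gas phase. The remaining member has a reaction energy for the bromo member of -40.1 kcal/mol in electronic energy between the separate, relaxed molecules of the two sides at ωB97M-V/def2-TZVP//B3LYP-D3(BJ)/def2-SVP in the gas phase.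

Does the reaction energy go along with the barrier here?

Among the six members, in six of the eight pairs that differ in both, the lower barrier in electronic energy above the separated molecules at ωB97M-V/def2-TZVP//B3LYP-D3(BJ)/def2-SVP in the gas phase goes with the lower reaction energy between the separate, relaxed molecules of the two sides, in the other two with the higher; in three further pairs the barrier differs though the reaction energy does not.

Next come the two new bonds at the transition state. In rising order of the length of C1-C9 at the transition state: the hydroxymethyl member, 2.36 Å, and the propyl member, 2.36 Å, about the same; the (methoxycarbonyl)methyl member, 2.42 Å, and the 2-furyl member, 2.43 Å, and the 2-pyridyl member, 2.43 Å, and the bromo member, 2.44 Å, about the same.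

And the C1-C9 distance at the transition state, does it go along with the barrier?

Among the six members, in three of the six pairs that differ in both, the lower barrier in electronic energy above the separated molecules at ωB97M-V/def2-TZVP//B3LYP-D3(BJ)/def2-SVP in the gas phase goes with the shorter C1-C9 distance at the transition state, in the other three with the longer: the two do not go one way together; in five further pairs the barrier differs though that distance does not.

Now the other new bond. The optimised structures have C10-C5 at 2.06 Å at the transition state of the hydroxymethyl member, C10-C5 at 2.06 Å at the transition state of the propyl member and C10-C5 at 2.03 Å at the transition state of the (methoxycarbonyl)methyl member. The remaining three have C10-C5 at 2.01 Å at the transition state of the bromo member, C10-C5 at 2.01 Å at the transition state of the 2-pyridyl member and C10-C5 at 1.99 Å at the transition state of the 2-furyl member.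

And the C10-C5 distance, does it go along with the barrier?

Among the six members, in four of the six pairs that differ in both, the lower barrier in electronic energy above the separated molecules at ωB97M-V/def2-TZVP//B3LYP-D3(BJ)/def2-SVP in the gas phase goes with the shorter C10-C5 distance at the transition state, in the other two with the longer: the two do not go one way together; in five further pairs the barrier differs though that distance does not.

Distances are one measure of how far a new bond has come, and bonding is another. For that second measure, bond orders are Wiberg bond orders in the IAO basis, at B3LYP-D3(BJ)/def2-SVP. In the calculation, the two forming bonds have made 31% of their change in bond order on average at the transition state of the hydroxymethyl member, and the two forming bonds have made 31% of their change in bond order on average at the transition state of the 2-furyl member. The transition state is early in all six members.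

Which of the two new bonds has come further in the members with a ring carbon on C1? C10-C5 is further along than C1-C9 at the transition state of the 2-furyl member, and at the transition state of the 2-pyridyl member, C1-C9 is less advanced than C10-C5. With the halogen on C1, the same question stands. At the transition state of the bromo member, C1-C9 is less advanced than C10-C5.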